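Student: Can you walk me through how this open chain becomes a ring?

Tutor: Gladly. We start from the drawing: `N#C[C:4](=[CH2:3])[CH-:5][N+:8]#[C:2]c1ccccc1>>N#C[C:4]1=[CH:5][N:8]=[C:2](c2ccccc2)[CH2:3]1`. Read the left side atom by atom. C2 carries the phenyl ring and is joined by a triple bond to N8, which bears the formal positive charge. N8 is joined to C5, a carbon with one hydrogen and the formal negative charge. C5 is joined to C4, which carries the cyano group and a double bond to C3, a methylene end. Between C2 and C3 the chain runs through N8, C5 and C4.

Now the right side. The product `N#C[C:4]1=[CH:5][N:8]=[C:2](c2ccccc2)[CH2:3]1` holds a five-membered ring with one nitrogen in it. Its ring atoms are C2, C3, C4, C5 and N8. The formal charges on N8 and C5 are gone, and the product is drawn neutral. One bond forms as drawn: C2-C3 closes the ring. C4-C3 drops to a single bond, and C5-C4 rises to a double bond. C2-N8 is drawn triple on the left and double on the right. The phenyl ring stays on C2 and the cyano group stays on C4. C5 keeps its one hydrogen, and C3 keeps its two.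

As drawn, from left to right, this step is a 1,5-electrocyclisation of a C-vinyl nitrile ylide.

Two conventions before any numbers. Energies are given in electronic energy at B3LYP-D3(BJ)/def2-SVP in the gas phase and a barrier is counted from the minimum at the reactant end of the path, unless something else is named. Bond orders are Wiberg bond orders in the IAO basis.

With that settled, keep your eye on C2 and C3, the two atoms of the new bond. 25% of the way along the stretch of the path in which the bonds change, the electronic energy at B3LYP-D3(BJ)/def2-SVP in the gas phase lies 10.6 kcal/mol above the minimum at the reactant end of the path; C2-C3 measures 2.50 Å (bond order 0.28).

How high is the barrier? The calculation gives a barrier of 10.7 kcal/mol above the minimum at the reactant end of the path, in electronic energy at B3LYP-D3(BJ)/def2-SVP in the gas phase. Beside that stands a barrier of 8.6 kcal/mol above the minimum at the reactant end of the path, in electronic energy at ωB97M-V/def2-TZVP//B3LYP-D3(BJ)/def2-SVP in the gas phase.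

Where does the transition state lie? The transition state comes at 29% of the stretch of the path in which the bonds change.

How far has the bond change come there? Judged by how far the bond change has come at the transition state, 24% (under 40% early, over 60% late), the transition state is early; the per cent of the stretch says where it lies on the way, which is another measure.

The path runs in one stage.

At which point of the stretch is C2-C3 half changed? C2-C3 is half changed at 49% of the stretch of the path in which the bonds change.

Back to C2 and C3 again. 51% of the way along the stretch of the path in which the bonds change, the electronic energy at B3LYP-D3(BJ)/def2-SVP in the gas phase lies 5.9 kcal/mol above the minimum at the reactant end of the path; C2-C3 measures 2.20 Å (bond order 0.58).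

From the point at 51% of that stretch the energy has 52.1 kcal/mol yet to fall to the minimum at the product end of the path. The calculation finds a reaction energy of -46.2 kcal/mol between the minima at the two ends of the path, in electronic energy at B3LYP-D3(BJ)/def2-SVP in the gas phase. On the same geometries the more reliable ωB97M-V/def2-TZVP gives this step a reaction energy of -53.2 kcal/mol.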